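Which bonds change in the step `c1cncc([CH2:6][C:2][Cl:8])c1>>c1cncc(/[CH:6]=[CH:2]\[Cl:8])c1`, and where does its barrier stand among the steps of its class?

The reacting carbon C2 bears a chlorine atom, Cl8, and in the reactant its only other neighbour is C6. C6 is a methylene carbon: it carries two hydrogens, one of them H6, and it is joined to a pyridine ring. That ring has six members, one of them nitrogen, and the ring carbon bonded to C6 is separated from the nitrogen by one further ring carbon. Reactant and product are both neutral as drawn.

The step drawn here, read from left to right, is a 1,2-shift of hydrogen in a singlet carbene.

The hydrogen in question is H6, which starts on C6 and ends on C2. H6-C2 forms, and this new bond gives C2 a third neighbour. H6-C6 breaks, and C6 keeps its other hydrogen and its bond to the ring. Cl8 stands on C2 on both sides of the arrow, joined by a single line in each drawing. The pyridine ring is drawn alike on both sides, and the changing bonds all lie in the chain that carries it. In the product, C6-C2 rises to a double bond: C2 bears Cl8 and the former H6, C6 bears the ring and one hydrogen, and the chlorine and the ring stand on the same side of that double bond as drawn.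

Electronic energies in the gas phase, barriers from the reactant at its lowest located minimum; both levels on geometries from B3LYP-D3(BJ)/def2-SVP.

+0.5 kcal/mol: by so much this step's barrier moves from B3LYP/def2-SVP, 10.0 kcal/mol, to B3LYP-D3(BJ)/def2-SVP, 10.5 kcal/mol.

For that change the class's median is +0.3 kcal/mol over 117 steps computed alike; eight of ten lie between 0.0 kcal/mol and +1.3 kcal/mol; this step lies inside that span.

A small median move, +0.3 kcal/mol: what counts on a next step of this class computed alike is the allowance, 1.0 kcal/mol around the barrier at B3LYP/def2-SVP with the median added: it held in eight of ten or more of these steps.

For this step the sum is 10.3 kcal/mol and the barrier at B3LYP-D3(BJ)/def2-SVP 10.5 kcal/mol: 0.2 kcal/mol apart, within the allowance; with nothing added the two barriers lie 0.5 kcal/mol apart; this step is itself among the 117 steps counted.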